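`COc1cccc([S@@H+:9][Si-:1](C)C)c1`

Start with the sulfur. As drawn, S9 carries three things: a benzene ring with a methoxy group meta to it, the hydrogen H9, and the silicon Si1. Si1 bears two methyl groups and no hydrogen. The drawing puts a formal plus on S9 and a formal minus on Si1. Those are the atoms to watch, and the step as drawn is `COc1cccc([S@@H+:9][Si-:1](C)C)c1>>COc1cccc([S:9][SiH:1](C)C)c1`. On the right both formal charges are gone, S9 sits between the ring and Si1, and the former H9 stands on Si1. So Si1-H9 forms and S9-H9 breaks, while the ring, the methoxy group and the two methyl groups stay as they are. The step drawn here, read from left to right, is a shift of a hydrogen from sulfur to silicon in the Lewis adduct of a silylene with a single thiol molecule, the second half of the insertion into the S-H bond, computed in the gas phase.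

Anyone planning around a number like this has two things to ask. How high is the barrier to this hydrogen shift, and how far does that number differ from one level to the next? And what does the whole step come to in energy? The saddle point and the minima on both sides were optimised at B3LYP-D3(BJ)/def2-SVP, and every other level is a single point on those structures. Here the level is B3LYP-D3(BJ)/def2-SVP in the gas phase, energies are told in electronic energy and a barrier is measured from the reactant at its lowest located minimum, save where something else is named.

I take the other levels one functional after another, and within each functional one basis set after another. Begin with B3LYP/def2-SVP. Set against B3LYP-D3(BJ)/def2-SVP, B3LYP/def2-SVP//B3LYP-D3(BJ)/def2-SVP moves the barrier, counted from the reactant at its lowest located minimum, by 0.2 kcal/mol: the two values count as about the same; both barriers are in electronic energy in the gas phase. Now the basis set changes, with the structures left as they are. Set against B3LYP-D3(BJ)/def2-SVP, B3LYP-D3(BJ)/def2-TZVP//B3LYP-D3(BJ)/def2-SVP moves the barrier, counted from the reactant at its lowest located minimum, by 0.9 kcal/mol: the two values count as about the same; both barriers are in electronic energy in the gas phase. Then the functional changes, back on the first basis set. Set against B3LYP-D3(BJ)/def2-SVP, ωB97X-D/def2-SVP//B3LYP-D3(BJ)/def2-SVP raises the barrier, counted from the reactant at its lowest located minimum, by 2.1 kcal/mol; both barriers are in electronic energy in the gas phase. The remaining level changes both names. Set against B3LYP-D3(BJ)/def2-SVP, ωB97X-D/def2-TZVP//B3LYP-D3(BJ)/def2-SVP raises the barrier, counted from the reactant at its lowest located minimum, by 2.8 kcal/mol; both barriers are in electronic energy in the gas phase.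

So what are the barriers themselves, level by level? One set of structures, the saddle point and the minima on both sides as optimised at B3LYP-D3(BJ)/def2-SVP, gives a barrier in electronic energy above the reactant at its lowest located minimum in the gas phase of 6.3 kcal/mol at B3LYP-D3(BJ)/def2-SVP, 6.1 kcal/mol at B3LYP/def2-SVP, 7.2 kcal/mol at B3LYP-D3(BJ)/def2-TZVP, 8.4 kcal/mol at ωB97X-D/def2-SVP and 9.1 kcal/mol at ωB97X-D/def2-TZVP.

Now the far side of the saddle point, where H9 has arrived on Si1. Taking the levels in the same order, with the geometry's own level at the head, the calculation puts the step at a -55.8 kcal/mol reaction energy at B3LYP-D3(BJ)/def2-SVP in the gas phase, in electronic energy, between the reactant and the product, each at its lowest located minimum. Next stands a -56.9 kcal/mol reaction energy at B3LYP/def2-SVP//B3LYP-D3(BJ)/def2-SVP in the gas phase, in electronic energy, between the reactant and the product, each at its lowest located minimum. Then comes a -56.5 kcal/mol reaction energy at B3LYP-D3(BJ)/def2-TZVP//B3LYP-D3(BJ)/def2-SVP in the gas phase, in electronic energy, between the reactant and the product, each at its lowest located minimum. The other functional opens with a -59.7 kcal/mol reaction energy at ωB97X-D/def2-SVP//B3LYP-D3(BJ)/def2-SVP in the gas phase, in electronic energy, between the reactant and the product, each at its lowest located minimum. The last of the five is a -60.7 kcal/mol reaction energy at ωB97X-D/def2-TZVP//B3LYP-D3(BJ)/def2-SVP in the gas phase, in electronic energy, between the reactant and the product, each at its lowest located minimum.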